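`COC[C:7](=[O:6])[C:3]1=[C:8]([CH3:5])CCC1>>COC/[C:7]([OH:6])=[C:3]1\CCC[C:8]1=[CH2:5]`

`Fc1cccc([C:7]([C:3]2=[C:8]([CH3:5])CCC2)=[O:6])c1>>Fc1cccc(/[C:7](=[C:3]2\CCC[C:8]2=[CH2:5])[OH:6])c1`

The two reactions shown share their class: either one, taken from left to right as drawn, is a [1,5] sigmatropic shift of hydrogen from a methyl group, cis to the carbonyl group, to the oxygen of an enone or enal, giving a dienol.

One group changes from one reaction to the other: the substituent on C7 is a methoxymethyl group in the methoxymethyl member and a 3-fluorophenyl group in the 3-fluorophenyl member. Each left-hand side is built on a five-membered carbon ring that holds one double bond. That ring double bond is C8-C3. C3 bears the carbonyl carbon C7, whose oxygen is O6, and C8 bears the methyl carbon C5, which carries H5 among its three hydrogens. Each right-hand side is a dienol with two double bonds outside the ring, one between C3 and C7 and one between C8 and C5, and C5 is a methylene end. C7 bears the hydroxyl oxygen O6 and the varied group. In both members the H5-O6 bond forms and the H5-C5 bond breaks. C5-C8 rises to a double bond, and C3-C7 rises to a double bond. C8-C3 drops to a single bond, and C7-O6 drops to a single bond. On both sides the varied group is bound directly to C7, an atom whose bonds change. In the methoxymethyl member that bond runs from C7 to a methylene carbon, and the methoxy oxygen stands one atom further off. In the 3-fluorophenyl member it runs from C7 to a carbon of the benzene ring, and the fluorine stands on a ring carbon meta to that one.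

For both members the reaction energy is taken between the reactant and the product, each at its lowest located minimum, right-hand side less left-hand side; lower means further towards the negative; at 1.0 kcal/mol or less apart, two reaction energies are too close to call; in the solvent model no structure is relaxed again: reactants and products stand as optimised in the gas phase; what is compared throughout is the electronic reaction energy at B3LYP-D3(BJ)/def2-SVP. In the gas phase, 12.3 kcal/mol is computed as the reaction energy of the methoxymethyl member, 12.1 kcal/mol as that of the 3-fluorophenyl member; the two differ by 0.2 kcal/mol: too close to call. For the reaction energy in a conductor-like polarizable continuum model of acetonitrile the calculation returns 11.8 kcal/mol for the methoxymethyl member and 13.3 kcal/mol for the 3-fluorophenyl member: a difference of 1.5 kcal/mol, and the methoxymethyl member lies lower. On paper, the 3-fluorophenyl member's reaction forwards and the methoxymethyl member's backwards add up to an exchange, whose energy is the 3-fluorophenyl member's reaction energy less the methoxymethyl member's. On going from the gas phase to the conductor-like model of acetonitrile the reaction energy of the methoxymethyl member shifts by -0.5 kcal/mol, the one of the 3-fluorophenyl member by +1.2 kcal/mol: the difference goes from -0.2 kcal/mol to +1.5 kcal/mol, a change of 1.7 kcal/mol. For 148 counted pairs from 120 reactions of the class, the median sizes are 1.1 kcal/mol for the shift of a reaction energy and 0.3 kcal/mol for the change of a difference; in eight pairs out of ten the change stays at 0.7 kcal/mol or less; 89 pairs can be ranked in the gas phase, and in the conductor-like model of acetonitrile the ranking is unchanged in 85, reversed in none and lost, as too close, in 4; this pair was itself counted for the class. For one more pair from the class, the difference in the gas phase is kept as the estimate in the conductor-like model of acetonitrile, with 0.7 kcal/mol either way covering eight cases out of ten; the ranking is kept in 85 of 89 ranked pairs; one reaction energy alone shifts by 1.1 kcal/mol in the median, at least double the 0.3 kcal/mol of a difference; the accuracy of the continuum model is not what these counts test. This pair: a change of 1.7 kcal/mol in the difference, outside the 0.7 kcal/mol that covers eight pairs in ten; in the gas phase no lower member can be named, while in the conductor-like model of acetonitrile the methoxymethyl member lies lower.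

How often such an estimate holds was counted on some computed cases of the class; for further cases it may hold less often.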